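The step as drawn is `c1ccc([N+:4](=[CH2:3])[O-:8])cc1.C1[CH:6]=[CH:1]1>>c1ccc([N:4]2[CH2:3][C@@H:6]3C[C@@H:1]3[O:8]2)cc1`. The step drawn here, read from left to right, is a 1,3-dipolar cycloaddition of a nitrone to an alkene.

On the left, the nitrone carries a phenyl group on its nitrogen N4, and that nitrogen bears the formal positive charge. N4 is joined to the oxygen O8, which bears the formal negative charge, and by a double bond to C3. C3 is a methylene end with two hydrogens and no other substituent. The alkene is cyclopropene, a three-membered ring. Its double bond, C6-C1, joins two ring carbons that carry one hydrogen each, and the third ring member, an unlabelled methylene carbon, is bonded to both of them. The drawing of the alkene is symmetric: C6 and C1 carry the same groups.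

Two bonds form in this step, C3-C6 and O8-C1, and each end of the nitrone thereby gains one alkene carbon as a partner. C3-N4 drops to a single bond, and C6-C1 drops to a single bond. N4-O8 is drawn as a single bond on both sides of the arrow. At the transition state the reacting atoms form a ring of five atoms, and that transition state is endo.

The product has no formal charges. New in it is a five-membered ring of N4, C3, C6, C1 and O8, which shares the C6-C1 bond with the three-membered ring. N4 keeps its phenyl group. C3 remains a methylene, now between N4 and C6, and C6 and C1 each keep one hydrogen.

The geometries come from B3LYP-D3(BJ)/def2-SVP; the barriers, electronic energies in the gas phase, count from the complex of the two partners. The two molecules first bind to a complex that lies 5.9 kcal/mol below them at B3LYP-D3(BJ)/def2-SVP; the saddle point lies above that complex and 1.8 kcal/mol below the separated molecules: hence the barriers here count from the complex. The depth of the complex is no sharp number here: in a double-zeta basis close partners borrow each other's basis functions, and that lowers both the complex and the transition state by a few kcal/mol against the separated molecules. At B3LYP-D3(BJ)/def2-SVP this step's barrier is 4.1 kcal/mol, at B3LYP-D3(BJ)/def2-TZVP 6.1 kcal/mol: a move by +2.0 kcal/mol. For that change the class's median is +2.5 kcal/mol over 386 steps computed alike; eight of ten lie between +1.7 kcal/mol and +3.1 kcal/mol; this step lies inside that span. Add the class's median to a barrier at B3LYP-D3(BJ)/def2-SVP: in eight of ten or more of these steps the sum lay within 0.8 kcal/mol of the barrier at B3LYP-D3(BJ)/def2-TZVP; on a next step of the class allow for as much. For this step too the sum came within the allowance: 6.6 kcal/mol, 0.5 kcal/mol from its barrier at B3LYP-D3(BJ)/def2-TZVP; with nothing added the two barriers lie 2.0 kcal/mol apart; this step is itself among the 386 steps counted.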